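A: Here is what the forecaster saw: `C1C[C:3](=[O+:7][O-:2])C1>>C1C[C:3]2(C1)[O:2][O:7]2`. The forecaster pictured the terminal oxygen O2 swinging in toward C3.

B: What does the drawing itself say?

A: As drawn, from left to right, this step is a closure of a carbonyl oxide to a dioxirane.

B: And the atoms?

A: The carbon ring has four members, and the product adds a three-membered ring of one carbon and two oxygens. C3-O2 is the new bond, and C3-O7 drops to a single bond. O2 carries the negative formal charge as drawn, O7 the positive one.

B: Where did the forecaster place the cost of closing?

A: The forecaster reasoned that the reactant would be a largely planar zwitterion stabilized by delocalization across the carbon-oxygen-oxygen unit. Forcing that angle shut should spend this stabilization before the new sigma bond repays it.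

B: Do the ring carbons matter?

A: The forecaster argued that alkyl groups on C3 would stabilize the zwitterion and add slightly to the barrier. It expected the four-membered ring to add a little as C3 pyramidalizes toward the spiro product. The forecaster concluded with one figure for the barrier from these costs.

B: And the new bond at the saddle point?

A: The forecaster expected C3-O2 to sit short of its open-form separation and still clear of its final length. It reasoned that the electronic rearrangement would trail the geometric approach.

B: Which end should the transition state look like?

A: The forecaster reasoned that the product would be less stabilized than the delocalized reactant, so the transition state should be late.

B: Then to the calculation. What scale do the energies stand on?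

A: Unless something else is named, an energy here is an electronic energy at ωB97M-V/def2-TZVP on geometries from B3LYP-D3(BJ)/def2-SVP in the gas phase, and a barrier is counted from the reactant at its lowest located minimum.

B: Is there a true saddle point, and how does the path run?

A: The saddle point has a single imaginary frequency of 458i cm-1, and the path runs in one stage.

B: How high is it?

A: The calculation gives a barrier of 16.8 kcal/mol in electronic energy above the reactant at its lowest located minimum at ωB97M-V/def2-TZVP//B3LYP-D3(BJ)/def2-SVP in the gas phase. The blind forecast of 22.0 kcal/mol for the barrier in electronic energy above the reactant at its lowest located minimum at ωB97M-V/def2-TZVP//B3LYP-D3(BJ)/def2-SVP in the gas phase came out 5.2 kcal/mol too high.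

B: And the step overall?

A: From end to end the step has a -25.4 kcal/mol reaction energy in electronic energy between the separate, relaxed molecules of the two sides at ωB97M-V/def2-TZVP//B3LYP-D3(BJ)/def2-SVP in the gas phase. The forecaster's guess that the product would be less stabilized than the reactant does not hold at this level.

B: Where does C3-O2 finish?

A: The path closes on C3-O2 at 1.38 Å at the product end of the path.

B: And at the saddle point?

A: The optimised structure there has C3-O2 at 1.97 Å at the transition state. The forecast of 1.92 Å for C3-O2 came out 0.05 Å too short, which counts as a hit.

B: What do the atoms carry along the way?

A: By bond order is meant the Wiberg bond order in the IAO basis, by charge the IAO charge, at B3LYP-D3(BJ)/def2-SVP. The calculation places 0.31 e on C3 at the reactant end of the path and 0.43 e on C3 at the transition state. O2 has -0.46 e on O2 at the reactant end of the path and -0.43 e on O2 at the transition state.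

B: How far have the bonds come at the saddle point?

A: The structure there has a C3-O2 bond order of 0.37 beside a C3-O7 bond order of 1.38. C3-O2 has made 11% of its change in bond order.

B: And what is the position of the transition state on the path?

A: The blind forecast that the transition state would be late does not hold: the saddle point is early.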